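`C[C@@H:8]1[C:9](=O)[CH:7]=[C:4]1c1ccoc1>>C/[CH:8]=[C:4](/c1ccoc1)[CH:7]=[C:9]=O`

`C[C@@H:8]1[C:9](=O)[CH:7]=[C:4]1c1c(F)c(F)c(F)c(F)c1F>>C/[CH:8]=[C:4](/c1c(F)c(F)c(F)c(F)c1F)[CH:7]=[C:9]=O`

As drawn, from left to right, either reaction is an electrocyclic ring opening of a cyclobutenone to a vinylketene.

The single change between the two structures is the group on C4: the 3-furyl member carries a 3-furyl group there, and the pentafluorophenyl member carries a pentafluorophenyl group. The 3-furyl group is a five-membered ring of four carbon atoms and one oxygen atom. The pentafluorophenyl group is a six-membered carbon ring with a fluorine atom on five of its positions and its link to C4 on the sixth. All other atoms are the same in both drawings.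

Each reactant is built on a four-membered ring. Around that ring run C8, C9, C7 and C4. C8 bears a methyl group and a hydrogen, C9 bears the carbonyl oxygen, C7 bears a hydrogen, and C7-C4 is the double bond of the ring. In both reactions one bond breaks, C9-C8, and no bond forms between atoms that were unbonded. In the same step, C9-C7 rises to a double bond, C4-C8 rises to a double bond, and C7-C4 drops to a single bond.

The varied group is attached to C4, which is bonded to C8, one end of the breaking bond. C4 itself keeps all its neighbours. Each product is an open chain in which C9 is doubly bonded to both C7 and the oxygen, and C4 still carries the varied group.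

The numbers compared are electronic energies in the gas phase; for either member a barrier is the height above the reactant at its lowest located minimum; at 1.0 kcal/mol or less a gap counts as too close to call; both levels use one set of geometries, optimised at B3LYP-D3(BJ)/def2-SVP.

At M06-2X/def2-TZVP the barrier is 31.5 kcal/mol for the 3-furyl member and 32.8 kcal/mol for the pentafluorophenyl member; the gap is 1.3 kcal/mol, and the lower barrier is the 3-furyl member's.

At ωB97M-V/def2-TZVP, the 3-furyl member has a barrier of 32.2 kcal/mol and the pentafluorophenyl member one of 33.7 kcal/mol: the 3-furyl member has the lower barrier, by 1.5 kcal/mol.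

The barriers move by +0.7 kcal/mol for the 3-furyl member and by +0.9 kcal/mol for the pentafluorophenyl member between M06-2X/def2-TZVP and ωB97M-V/def2-TZVP; with its sign, as the pentafluorophenyl member's barrier less the 3-furyl member's, the gap reads +1.3 kcal/mol and then +1.5 kcal/mol: a move of 0.2 kcal/mol.

Taking the counted pairs of the class together, 350 pairs of 307 reactions, a gap moves by 0.2 kcal/mol in the median where a barrier moves by 0.8 kcal/mol (sizes alone), and by 0.4 kcal/mol or less in eight pairs of ten; 223 of the pairs have a gap that is called at M06-2X/def2-TZVP: at ωB97M-V/def2-TZVP the order is kept in 205 of these, turned round in none and too close to call in 18; the count takes in this pair too.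

As for a further pair of this class, the gap at ωB97M-V/def2-TZVP is estimated as the gap at M06-2X/def2-TZVP, plus or minus 0.4 kcal/mol in eight cases of ten; a barrier by itself moves by 0.8 kcal/mol in the median, at least twice as far as a gap (0.2 kcal/mol); these numbers are on the change of level alone, not on how true either level is.

Worked on this pair: a move of 0.2 kcal/mol, within the allowance of 0.4 kcal/mol; and the order stands: the lower barrier is the 3-furyl member's at M06-2X/def2-TZVP and at ωB97M-V/def2-TZVP.

How often such an estimate holds was counted on some computed cases of the class; for further cases it may hold less often.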